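Methyl groups and hydrogen are all that sit on the reacting atoms in `C/[N:4]=[CH:9]/C.C[O:7][CH3:6]>>C[N:4]([C@@H:9](C)[O:7]C)[CH3:6]`. The steps classed with this one are steps that start from two molecules, taken from a public data set and computed anew; they share one pattern of bonds with it: a carbon-nitrogen bond forms, a carbon-oxygen bond forms, a carbon-oxygen bond breaks and a carbon-nitrogen double bond becomes a single bond. For the class it counts which bonds change and which of them share an atom, nothing else in the molecules; no member has more than 10 non-hydrogen atoms. The imine `C/[CH:9]=[N:4]/C` has N4 carrying one methyl group and doubly bonded to C9, which carries a methyl group and a hydrogen; the two methyl groups are drawn on opposite sides of the double bond. In dimethyl ether, `C[O:7][CH3:6]`, O7 links two methyl groups, and the carbon of one of them, C6, is the reacting carbon. Neither molecule carries a formal charge as drawn. C6-O7 breaks and C6-N4 forms, so the methyl carbon C6 ends on N4. The new bond O7-C9 joins the ether oxygen to the imine carbon, and C9-N4 drops to a single bond. At the saddle point the reacting atoms C6, N4, C9 and O7 form a ring of four atoms. In the product, `C[O:7][C@H:9](C)[N:4](C)[CH3:6]`, N4 now bears two methyl groups beside C9, and C9 bears a methoxy group, a methyl group and a hydrogen, and is drawn as a stereocentre of one configuration. The two barriers told here count from the separated molecules; in this class two molecules meet at the saddle point; all at B3LYP-D3(BJ)/def2-SVP, geometries and harmonic frequencies too, as ideal gases at 298.15 K and 1 atm each. A Gibbs free energy of activation adds to the electronic barrier the changes in zero-point energy, thermal enthalpy and, times minus the temperature, entropy. In electronic energy the barrier is 72.5 kcal/mol, in free energy 82.9 kcal/mol: this step's correction comes to +10.4 kcal/mol. Taken alone the entropy term amounts to +11.3 kcal/mol; joining two freely moving molecules into one unit at the saddle point trades translation and rotation for vibration. 65 steps counted for the class: a median correction of +12.3 kcal/mol, four in five between +10.7 kcal/mol and +14.0 kcal/mol; this step's correction lies under that range. To estimate a further step of this class, add 12.3 kcal/mol to its electronic barrier and expect to be within 1.7 kcal/mol, as for at least four in five counted steps. For this step the sum is 84.8 kcal/mol, the computed barrier 82.9 kcal/mol: a gap of 1.9 kcal/mol, outside the margin.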